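The bonds to be made and broken are read from the labelled reaction `Clc1ccc([C@H:2]2[CH:5]=[CH:4][O:8]2)cc1>>Clc1ccc(/[CH:2]=[CH:5]\[CH:4]=[O:8])cc1`. As drawn, from left to right, this step is a four-electron ring opening of a 2H-oxete. O8-C2 is the one bond that breaks, and no atom gains a new neighbour. C4-C5 drops to a single bond. C5-C2 rises to a double bond, and O8-C4 rises to a double bond. The reactant is a four-membered ring of three carbon atoms and one oxygen atom, with one carbon-carbon double bond in it. Within that ring, O8 is bonded to C2 and C4, and C4-C5 is the double bond. C2 is the saturated ring carbon and a stereocentre as drawn; it carries one hydrogen and a para-chlorophenyl group. C4 and C5 carry one hydrogen each. The product is an open-chain unsaturated aldehyde, and C2 is a stereocentre in it no longer. C4 is the aldehyde carbon, with O8 as its carbonyl oxygen, and C5 links it to C2, which bears the para-chlorophenyl group. The C5-C2 double bond is drawn cis, with the para-chlorophenyl group on C2 and the aldehyde carbon C4 on C5 standing on the same side. The geometries come from B3LYP-D3(BJ)/def2-SVP and stay the same at both levels; a reaction energy is the difference between the reactant and the product, each at its lowest located minimum; electronic energies in the gas phase are used throughout. This step's reaction energy is -31.0 kcal/mol at B3LYP-D3(BJ)/def2-SVP and -22.5 kcal/mol at ωB97M-V/def2-TZVP; that is a shift of +8.5 kcal/mol. Among the 319 steps counted for this class, the median shift is +4.3 kcal/mol, with eight of ten between +2.6 kcal/mol and +5.8 kcal/mol; this step, one of those counted, lies over that span. With a further step of this class in hand, add 4.3 kcal/mol to its reaction energy at B3LYP-D3(BJ)/def2-SVP to estimate the one at ωB97M-V/def2-TZVP, usually to within 1.7 kcal/mol (how far the span above reaches from its median); such a margin covers the move from one level to the other and says nothing of the error left at the second. Worked on this step, -31.0 kcal/mol plus 4.3 kcal/mol makes -26.7 kcal/mol, against -22.5 kcal/mol at ωB97M-V/def2-TZVP, a gap of 4.2 kcal/mol, outside the margin.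

How often such an estimate holds was counted on some computed cases of the class; for further cases it may hold less often.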